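`N#CC[CH2:5][c:9]1[n:4][o:3][c:2](=O)[o:1]1`

The question is which bonds this step makes and breaks, between which labelled atoms, and which molecules stand on each side of it. On the ring carbon C9 of the reactant sits a chain of two methylene groups that ends in a cyano group: `N#CC[CH2:5][c:9]1[n:4][o:3][c:2](=O)[o:1]1>>N#CC[CH2:5][N:4]=[C:9]=[O:1].O=[C:2]=[O:3]`. The step drawn here, read from left to right, is a loss of carbon dioxide from a dioxazolone to an isocyanate (the Lossen type). C5 is the methylene carbon bound to C9, and the second methylene carbon links C5 to the cyano group. C9 has ring bonds to N4 and O1, and the five-membered ring runs from N4 through O3 to C2 and from C2 to O1. C2 also bears a carbonyl oxygen outside the ring, and N4 carries no group beyond its two ring neighbours. Two molecules stand on the product side. One is the isocyanate, where the chain ends in C5 bound to N4, N4 is double-bonded to C9, and C9 is double-bonded to O1. The other is carbon dioxide, made up of C2, O3 and the carbonyl oxygen of C2. C5 passes from C9 to N4, and C5-N4 forms. Three bonds are gone: C5-C9 breaks, N4-O3 breaks and C2-O1 breaks. C9-O1 rises to a double bond, and O3-C2 rises to a double bond. By reaction energy is meant the difference between the separate, relaxed molecules of the two sides; the geometries come from B3LYP-D3(BJ)/def2-SVP and stay the same at both levels; the comparison is of electronic energies in the gas phase. This step's reaction energy is -40.9 kcal/mol at B3LYP-D3(BJ)/def2-SVP and -44.9 kcal/mol at B3LYP-D3(BJ)/def2-TZVP, a shift of -4.0 kcal/mol. In this class, with 256 steps counted, the shift has its median at -3.9 kcal/mol; -4.5 kcal/mol to -3.5 kcal/mol holds eight of ten; this step, one of those counted, lies inside that span. For a further step in this class, the class's rule gives that step's reaction energy at B3LYP-D3(BJ)/def2-TZVP as the one at B3LYP-D3(BJ)/def2-SVP less 3.9 kcal/mol, usually to within 0.6 kcal/mol (how far that span reaches from its median); such a margin covers the move from one level to the other and says nothing of the error left at the second. On this step: -40.9 kcal/mol less 3.9 kcal/mol gives -44.8 kcal/mol; the calculation at B3LYP-D3(BJ)/def2-TZVP has -44.9 kcal/mol, a gap of 0.1 kcal/mol, inside the margin.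

How often such an estimate holds was counted on some computed cases of the class; for further cases it may hold less often.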